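Start with the groups on and next to the reacting atoms, as the reaction draws them: `C[C:8](=O)[CH:2](N)/[C:6](C)=[CH:1]\O>>C[C:8](=O)[CH:1](O)/[C:6](C)=[CH:2]/N`. Sorted by what happens to the bonds, this step stands with steps that start from one molecule, from two public data sets, recomputed at one level, in which likewise a carbon-carbon bond forms, a carbon-carbon bond breaks, a carbon-carbon single bond becomes a double bond and a carbon-carbon double bond becomes a single bond. In the steps of one class the same bonds change and the same ones share an atom; the members have at most 10 non-hydrogen atoms. What is the reactant? It is one open chain with an acetyl group at one end: C8 is the ketone carbon, and it also carries a methyl group. C8 is bonded to C2, which carries an amino group and one hydrogen. C2 is bonded to C6, which bears a methyl group and is double-bonded to C1. C1 carries a hydroxyl group and one hydrogen, so that end of the chain is an enol. Which bonds change? All of them join carbon to carbon. C8-C2 breaks and C1-C8 forms, so the ketone carbon is bonded to the hydroxyl-bearing carbon in place of the amino-bearing one. C6-C2 rises to a double bond, and C1-C6 drops to a single bond. At the saddle point, C1, C6, C2 and C8 make up a ring of four atoms. And the product? C1 now bears the acetyl group along with its hydroxyl group and hydrogen, and C2 bears its amino group on the new double bond to C6, which makes the product an enamine. B3LYP-D3(BJ)/def2-SVP, gas phase, for energies, geometries and harmonic frequencies alike; in this class one molecule passes through the saddle point, and both barriers count from the minimum at the reactant end of the path. At absolute zero the vibrations still hold energy, the zero-point energy; its change up to the saddle point corrects the electronic barrier. In electronic energy the barrier is 58.2 kcal/mol, with zero-point energy 56.2 kcal/mol: this step's correction comes to -2.0 kcal/mol. -2.6 kcal/mol is the median correction over 812 of the class's steps, and -3.5 kcal/mol to -1.4 kcal/mol holds four in five of them; the step told here lies inside that range. To estimate a further step of this class, take 2.6 kcal/mol off its electronic barrier and expect to be within 1.2 kcal/mol, as for at least four in five counted steps. Here: 55.6 kcal/mol with the median correction, 56.2 kcal/mol by the calculation: 0.6 kcal/mol apart, inside the margin.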